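In `C[CH:7](C)[S:3][S@:9](C(F)(F)F)=[O:4]>>C[C:7](C)=[S:3].FC(F)(F)[S:9][OH:4]`, one bond has to be made, H7-O4, and two have to be broken, H7-C7 and S3-S9. The step drawn here, read from left to right, is a syn elimination of a thiosulfinate over five centres, giving a thiocarbonyl compound and a sulfenic acid. The drawn reactant shows what this asks of the atoms. C7 has two methyl groups, H7 and S3 as its neighbours. S3 links it to S9, and S9 bears the trifluoromethyl group and O4. H7 therefore has to pass from C7 to O4, across the two sulfur atoms of the chain. Once S3-S9 breaks, the molecule has split into two parts: one holds C7 and S3, the other holds S9, O4 and H7. C7-S3 rises to a double bond, which gives the thiocarbonyl group of the first product. S9-O4 drops to a single bond, and O4 now carries the former H7 in the sulfenic acid. At the saddle point the reacting atoms form a ring of five atoms.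

How high does that saddle point stand above the reactant? What energy separates the two sides of the step? And how far do these two numbers differ from one level of theory to another? The saddle point and the minima on both sides were optimised at B3LYP-D3(BJ)/def2-SVP, and each other level in this paragraph is a single point on those geometries. The level is B3LYP-D3(BJ)/def2-SVP in the gas phase, the energies are given in electronic energy and a barrier is counted from the reactant at its lowest located minimum, unless something else is named. The step has a barrier of 16.4 kcal/mol at B3LYP-D3(BJ)/def2-SVP in the gas phase, in electronic energy, above the reactant at its lowest located minimum. For the two products the calculation finds a 6.9 kcal/mol reaction energy at B3LYP-D3(BJ)/def2-SVP in the gas phase, in electronic energy, between the separate, relaxed molecules of the two sides.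

The series continues with the first of the two single-point levels, which yields a barrier of 25.7 kcal/mol at PBE0-D3(BJ)/def2-TZVP//B3LYP-D3(BJ)/def2-SVP in the gas phase, in electronic energy, above the reactant at its lowest located minimum. For the two products it gives a 16.8 kcal/mol reaction energy at PBE0-D3(BJ)/def2-TZVP//B3LYP-D3(BJ)/def2-SVP in the gas phase, in electronic energy, between the separate, relaxed molecules of the two sides. Set against B3LYP-D3(BJ)/def2-SVP, PBE0-D3(BJ)/def2-TZVP//B3LYP-D3(BJ)/def2-SVP raises the barrier, counted from the reactant at its lowest located minimum, by 9.3 kcal/mol; both barriers are in electronic energy in the gas phase. The second single-point level, taken on the same structures, yields a barrier of 29.3 kcal/mol at ωB97X-D/def2-TZVP//B3LYP-D3(BJ)/def2-SVP in the gas phase, in electronic energy, above the reactant at its lowest located minimum. For the two products it gives an 11.8 kcal/mol reaction energy at ωB97X-D/def2-TZVP//B3LYP-D3(BJ)/def2-SVP in the gas phase, in electronic energy, between the separate, relaxed molecules of the two sides. Set against B3LYP-D3(BJ)/def2-SVP, ωB97X-D/def2-TZVP//B3LYP-D3(BJ)/def2-SVP raises the barrier, counted from the reactant at its lowest located minimum, by 12.9 kcal/mol; both barriers are in electronic energy in the gas phase.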